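Look at the step as drawn, everyone: `COC(OC)[CH2:9][C:6](C)(C)[N+:3](=[O:4])[O-:5]>>COC(OC)[CH:9]=[C:6](C)C.[N:3](=[O:4])[OH:5]`.

As drawn, from left to right, this step is a five-centre loss of nitrous acid from a nitroalkane.

Which bonds do you have to make and break? You make H9-O5, and you break H9-C9 and C6-N3, which counts one bond formed and two broken. C9-C6 rises to a double bond.

Now, what is the reactant? Take it along its chain. You start at a carbon that bears two methoxy groups and one hydrogen. That carbon is bonded to C9, which carries two hydrogens, and H9 is one of them. C9 is bonded to C6, and C6 carries two methyl groups and the nitro group, attached through N3, with no hydrogen on it at all. Where do H9 and N3 stand, then? On neighbouring carbons, C9 and C6. In the nitro group, N3 bears a formal positive charge and is double-bonded to O4, while O5, the oxygen that receives H9, bears a formal negative charge.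

What do you find on the product side? Two separate molecules. One is an alkene: C9 has one hydrogen and the carbon with the two methoxy groups, and C6 has the two methyl groups. The other is nitrous acid, with N3 double-bonded to O4 and single-bonded to O5, and no formal charge on any atom.

By reaction energy is meant the difference between the separate, relaxed molecules of the two sides; the two levels differ in how the energy is computed, not in the structures: the geometries are those of B3LYP-D3(BJ)/def2-SVP; the energies are electronic, in the gas phase.

From M06-2X/def2-TZVP to ωB97M-V/def2-TZVP this step's reaction energy goes from 23.1 kcal/mol to 22.5 kcal/mol, a shift of -0.6 kcal/mol.

Among the 94 steps counted for this class, the shift has its median at -0.6 kcal/mol; -0.9 kcal/mol to -0.1 kcal/mol holds eight of ten; this step is not among those counted; it lies inside that span.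

With a further step of this class in hand, its reaction energy at M06-2X/def2-TZVP less 0.6 kcal/mol stands for the one at ωB97M-V/def2-TZVP, usually to within 0.5 kcal/mol (how far that span reaches from its median); what the margin covers is the shift's spread among the counted steps, not the error of either level; a margin of more than half the median (0.5 kcal/mol on 0.6 kcal/mol) leaves the sign of the shift settled in eight cases of ten and its size open between -0.9 kcal/mol and -0.1 kcal/mol: what carries over is which way, not how far.

Worked on this step, 23.1 kcal/mol less 0.6 kcal/mol makes 22.5 kcal/mol: the value at ωB97M-V/def2-TZVP, to the tenth; the rule aside, 0.6 kcal/mol separates the value at M06-2X/def2-TZVP from the value at ωB97M-V/def2-TZVP.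

How often such an estimate holds was counted on some computed cases of the class; for further cases it may hold less often.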